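Notes to self on the nitrile oxide plus fluoropropene step. What the forecaster could see: the two drawn reactants, the drawn product, the list of bonds that change, and the method to be used. What was hidden from it: every number, meaning every energy, length, bond order and charge.

The structures first. Partner A is `[O-:2][N+:4]#[C:1]c1ccc(F)cc1`, which bears C1, O2 and N4, and partner B is `[CH2:5]=[C:3](C)F`, which bears C3 and C5. The labelled reaction is `Fc1ccc([C:1]#[N+:4][O-:2])cc1.C[C:3](F)=[CH2:5]>>C[C@:3]1(F)[C:1](c2ccc(F)cc2)=[N:4][O:2][CH2:5]1`. In partner A, C1 carries the fluorophenyl ring and is triply bonded to N4, which bears the formal positive charge, with the formally negative O2 on its other side. In partner B, C3 carries both a methyl group and a fluorine, and C5 is the plain methylene end. The product `C[C@@:3]1(F)[CH2:5][O:2][N:4]=[C:1]1c1ccc(F)cc1` is a ring of five atoms. C1-C3 forms and O2-C5 forms. C1-N4 drops to a double bond, and C3-C5 drops to a single bond. C3 ends up with four different neighbours, so it is a stereocentre.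

Now the forecast. The forecaster reasoned that the fluorine and the methyl group on C3 push electron density toward C5. It reasoned that C5 would therefore pair by choice with C1, whereas the pairing asked about should put C5 on O2 and bring the doubly substituted C3 up to the aryl-bearing C1. The forecaster thought that this should weaken the leading orbital interaction and make the approach of the two carbons costly. It therefore expected a barrier above that of a plain terminal alkene, with the price of bringing two molecules into one expected to come on top of the electronic part. For the geometry, the forecaster argued that the substituents on C3 and the polarisation of the alkene should keep C1-C3 back while O2 should reach the open methylene end readily. It expected C1-C3 to be the longer of the two forming bonds at the saddle point. The forecaster pictured both bonds as roughly midway, so that the transition state would sit centrally between the two ends of the path.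

On to what the calculation gives, geometry first. The reacting atoms form a ring of five atoms at the saddle point, and along the path the bonds change in one stage. The optimised saddle point has a C1-C3 distance of 2.19 Å at the transition state. On this carbon-carbon contact, the forecast of 2.28 Å for C1-C3 is 0.09 Å longer than the calculated value and counts as a hit. For reference, the finished bond shows a C1-C3 distance of 1.52 Å at the product end of the path. The other new contact comes out with an O2-C5 distance of 2.24 Å at the transition state. The forecast of 2.22 Å for O2-C5 is 0.02 Å shorter than the calculated value and counts as a hit. In the product this one settles to an O2-C5 distance of 1.44 Å at the product end of the path. The saddle point is characterised by a single imaginary frequency of 467i cm-1.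

Next the energy. A convention to fix once: energies are given in free energy (harmonic, 1 atm) at ωB97M-V/def2-TZVP//B3LYP-D3(BJ)/def2-SVP in the gas phase, unless something else is named, and a barrier is counted from the complex of the two partners. The climb comes out as a 27.0 kcal/mol barrier in free energy (harmonic, 1 atm) above the complex of the two partners at ωB97M-V/def2-TZVP//B3LYP-D3(BJ)/def2-SVP in the gas phase. As for the height, the blind forecast of 25.5 kcal/mol for the barrier in free energy (harmonic, 1 atm) above the complex of the two partners at ωB97M-V/def2-TZVP//B3LYP-D3(BJ)/def2-SVP in the gas phase lies 1.5 kcal/mol under the calculated value and counts as a hit. The far side of the path lies at a -34.7 kcal/mol reaction energy in free energy (harmonic, 1 atm) between the minima at the two ends of the path at ωB97M-V/def2-TZVP//B3LYP-D3(BJ)/def2-SVP in the gas phase.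

Then how far the bonds have come at the saddle point. A note on definitions: the bond orders are of Wiberg's kind, in the IAO basis and the charges are IAO charges, at B3LYP-D3(BJ)/def2-SVP. For the forming pair, the bond order of C1-C3 at the transition state, 0.31, and that of O2-C5, 0.27, are about the same. Counted as progress, on average the two forming bonds stand at 30% of their change in bond order at the transition state. The bonds that give up order show a bond order of 2.04 for C1-N4, a bond order of 1.57 for C3-C5 and a bond order of 1.40 for O2-N4. The calculation also assigns a synchronicity of 0.93 at the transition state. Charge flow between the two molecules: partner A has taken up 0.04 e of charge at the transition state. That leaves the place of the saddle point on the path: the blind forecast that the transition state would be central does not hold: this is an early transition state.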